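`C[C:8](C/[CH:7]=[CH:9]\N)=[C:5]=O`

A: Begin with the ring in which the bonds change. It has four atoms: C8, C5, C9 and C7. The open-chain reactant is `C[C:8](C/[CH:7]=[CH:9]\N)=[C:5]=O`, and the product is `C[C:8]12C[CH:7]1[CH:9](N)[C:5]2=O`.

B: Let me trace what is drawn. C8 carries a methyl group and is double-bonded to C5, and C5 is double-bonded to oxygen. One methylene group links C8 to C7. C7 is double-bonded to C9, and C9 bears the amino group.

A: Right. Two new bonds close the four-membered ring. C8-C7 forms. C9-C5 forms. C8-C5 drops to a single bond, and C9-C7 drops to a single bond as well. The carbonyl oxygen stays on C5.

B: And C8, the methylene carbon and C7 end up in a ring of three atoms, so the product is bicyclic. Both rings share the new link between C8 and C7.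

A: Yes, and that reading needs the drawings alone.

B: Then here are my questions. Do the two new bonds change together or one after the other? Where on the path does the transition state lie? How high is the barrier?

A: We need conventions to go on. For the energies, the level is B3LYP-D3(BJ)/def2-SVP in the gas phase and the energies are given in electronic energy, unless something else is named; a barrier is counted from the minimum at the reactant end of the path. For the bonds, by bond order is meant the Wiberg bond order in the IAO basis.

B: Fine. Take a place on the way up and look at the two carbon-carbon distances that have to close.

A: The calculation finds that at 26% of the stretch of the path in which the bonds change the electronic energy at B3LYP-D3(BJ)/def2-SVP in the gas phase is 31.4 kcal/mol above the minimum at the reactant end of the path, with C8-C7 at 2.17 Å (bond order 0.12), C9-C5 at 1.97 Å (0.36).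

B: Two contacts, two lengths, two bond orders. I will keep them side by side. Where is the top?

A: According to the calculation, the transition state lies at 38% of the stretch of the path in which the bonds change.

B: And the height there?

A: The path's own level yields a barrier of 34.3 kcal/mol in electronic energy above the minimum at the reactant end of the path at B3LYP-D3(BJ)/def2-SVP in the gas phase. A single-point energy on the same geometries yields a barrier of 36.1 kcal/mol in electronic energy above the minimum at the reactant end of the path at ωB97M-V/def2-TZVP//B3LYP-D3(BJ)/def2-SVP in the gas phase.

B: Now go beyond the top. I want the same two contacts again, and the energy with them.

A: On the product side, at 49% of the stretch of the path in which the bonds change the electronic energy at B3LYP-D3(BJ)/def2-SVP in the gas phase is 32.3 kcal/mol above the minimum at the reactant end of the path, with C8-C7 at 2.05 Å (bond order 0.47), C9-C5 at 1.62 Å (0.79).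

B: That leaves my opening question about the sequence of the two ring closures. What does the calculation say?

A: Over the whole course, along the path C8-C7 lags behind C9-C5.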